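In `O=C(C(F)(F)F)[C:1]#[N+:4][S-:8].FC(F)(F)[N:7]=[CH2:5]>>O=C(C(F)(F)F)[C:1]1=[N:4][S:8][N:7](C(F)(F)F)[CH2:5]1` two bonds form, C1-C5 and S8-N7, and the drawing shows none breaking. As drawn, C1-N4 goes from a triple bond to a double bond, and C5-N7 drops to a single bond. The step drawn here, read from left to right, is a 1,3-dipolar cycloaddition of a nitrile sulfide to an imine. This way round is one of two ways in which these two partners could add; calculation alone does not settle which way such partners take in an experiment. Partner A is `O=C([C:1]#[N+:4][S-:8])C(F)(F)F`, which bears C1, N4 and S8, and partner B is `[CH2:5]=[N:7]C(F)(F)F`, which bears C5 and N7. C1 and S8 are the two ends of partner A that take up new bonds, with N4 between them, while C5 and N7 are the two atoms of the imine double bond. C1 carries a trifluoroacetyl group, N7 carries a trifluoromethyl group, and C5 is a methylene end. The product holds a five-membered ring. How far has each new bond come at the saddle point? Which way does charge move between the partners? What does it cost to bend each partner into shape, how high is the climb, and where does the step end?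

By bond order is meant the Wiberg bond order in the IAO basis, by charge the IAO charge, at B3LYP-D3(BJ)/def2-SVP. The saddle point shows C1-C5 at 2.07 Å and S8-N7 at 2.74 Å at the transition state. For comparison, the ring of the product has C1-C5 measuring 1.52 Å at the product end of the path and S8-N7 measuring 1.77 Å. In bond order the optimised structure has C1-C5 with a bond order of 0.35 at the transition state and S8-N7 with a bond order of 0.22, while the two bonds of the drawn multiple links stand at C1-N4 with a bond order of 2.00 and C5-N7 with a bond order of 1.60. C1-C5 stands at 36% of its change in bond order, and S8-N7 stands at 24% of its change in bond order. On average the two forming bonds stand at 30% of their change in bond order, and this is an early transition state. Along the path the bonds change in one stage.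

Now the charge. Partner A has given up 0.12 e of charge at the transition state, and partner B has taken up 0.12 e of charge at the transition state. One atom of partner A can be followed along the path: the calculation has S8 with a charge of 0.09 e at the reactant end of the path and then S8 with a charge of 0.26 e at the transition state. Among the frontier orbitals, the gap from the HOMO of partner B to the LUMO of partner A at B3LYP-D3(BJ)/def2-SVP, 4.7 eV, is smaller than the gap from the HOMO of partner A to the LUMO of partner B at B3LYP-D3(BJ)/def2-SVP, 5.5 eV.

The energies remain. Here the level is ωB97M-V/def2-TZVP//B3LYP-D3(BJ)/def2-SVP in the gas phase, energies are told in electronic energy and a barrier is measured from the complex of the two partners, save where something else is named. For the bending of the partners, the electronic distortion energy of partner B at B3LYP-D3(BJ)/def2-SVP in the gas phase, 6.3 kcal/mol, is smaller than that of partner A, 14.3 kcal/mol. Against this cost stands an electronic interaction energy of -16.6 kcal/mol between the two distorted partners at the transition state at B3LYP-D3(BJ)/def2-SVP in the gas phase. The calculation gives a barrier of 11.7 kcal/mol at ωB97M-V/def2-TZVP//B3LYP-D3(BJ)/def2-SVP in the gas phase, in electronic energy, above the complex of the two partners. The step closes with a reaction energy of -43.9 kcal/mol at ωB97M-V/def2-TZVP//B3LYP-D3(BJ)/def2-SVP in the gas phase, in electronic energy, between the minima at the two ends of the path.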